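`CC[C:1]#[N+:3][CH2-:6].C[N:7]=[CH2:2]`

C1-C2 and C6-N7 are the bonds to be made in `CC[C:1]#[N+:3][CH2-:6].C[N:7]=[CH2:2]>>CC[C:1]1=[N:3][CH2:6][N:7](C)[CH2:2]1`. As drawn, from left to right, this step is a 1,3-dipolar cycloaddition of a nitrile ylide to an imine. The nitrile ylide is a chain of three reacting-end atoms, C1, N3 and C6: an ethyl group stands on C1, N3 carries the formal positive charge, and C6, a methylene end, carries the formal negative charge. The imine has a double bond between N7, which bears a methyl group, and C2, a methylene carbon. The new C1-C2 bond links the ethyl-bearing carbon of the ylide to the methylene carbon of the imine, and the new C6-N7 bond links the other end of the ylide to the methyl-bearing nitrogen. The product side holds one neutral molecule, a five-membered ring of C1, N3, C6, N7 and C2. C2-N7 drops to a single bond. The carbon-nitrogen triple bond of the ylide is drawn as a double bond in the ring, and both formal charges are gone. No bond is drawn as broken outright. Both reaction energies are taken between the separate, relaxed molecules of the two sides, the reactant side's energy being taken off the product side's; throughout this class two molecules become one; a single level serves throughout, B3LYP-D3(BJ)/def2-SVP in the gas phase, for geometries and harmonic frequencies too. This step's reaction energy is -64.8 kcal/mol in electronic energy and -59.0 kcal/mol with zero-point energy: a correction of +5.8 kcal/mol. Zero-point energy is what vibrations hold even at absolute zero; two molecules end as one, so free motion has turned into further vibrations, and the product side holds more zero-point energy. Across all classes, over 22,029 computed steps in which two molecules become one (none larger than 28 non-hydrogen atoms), around a median of +4.5 kcal/mol, four in five of the corrections lie from +3.4 kcal/mol to +5.6 kcal/mol; for a step whose class is not counted, that gives: electronic reaction energy plus 4.5 kcal/mol, margin 1.1 kcal/mol. That margin comes from the classes counted, most of them cycloadditions, and holds less often outside them. Narrowed to this class (45 counted steps) the median correction is +5.9 kcal/mol and four in five fall between +5.7 kcal/mol and +6.5 kcal/mol; the step told here stands inside that range. The finer rule puts the reaction energy with zero-point energy of a further step of the class at its electronic reaction energy plus 5.9 kcal/mol, margin 0.6 kcal/mol, as far as that range reaches from the median; it is the correction's spread that the margin measures: how accurate the reaction energy is at this level is another matter. On this step the coarser rule gives -60.3 kcal/mol against -59.0 kcal/mol computed: 1.3 kcal/mol apart, outside the coarser rule's margin of 1.1 kcal/mol. By the class's rule the estimate is -64.8 kcal/mol plus 5.9 kcal/mol, or -58.9 kcal/mol: a gap of 0.1 kcal/mol to the computed -59.0 kcal/mol, inside that rule's margin of 0.6 kcal/mol; here the class's rule comes nearer.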